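Let us start with what the drawing gives us, before any energy comes into it. Here is the reaction that carries the 3-methoxyphenyl group: `COc1cccc([C:4]#[N+:6][CH2-:9])c1.C[C:3](C(F)(F)F)=[O:8]>>COc1cccc([C:4]2=[N:6][CH2:9][O:8][C@@:3]2(C)C(F)(F)F)c1`. And here is the same reaction with the difluoromethyl group in its place: `FC(F)[C:4]#[N+:6][CH2-:9].C[C:3](C(F)(F)F)=[O:8]>>C[C@:3]1(C(F)(F)F)[C:4](C(F)F)=[N:6][CH2:9][O:8]1`.

We look at the ketone, `C[C:3](=[O:8])C(F)(F)F`, which is common to both. Its C3 carries a methyl group and a trifluoromethyl group and is double-bonded to O8. In the other partner, C4 is triply bonded to N6, N6 has a formal positive charge, and the terminal C9 has a formal negative charge. Two bonds form, C4-C3 and C9-O8, so a ring closes, and C3-O8 drops to a single bond while C4-N6 drops to a double bond.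

The one thing we have changed is the group on C4. That places the change directly on an atom that gains a bond, while C9 and O8 lie at the other end of the ring being made. So we have three questions on the board. What does the change do to the barrier? Does it show at C4-C3, right beside the group? Does it reach across to C9-O8?

We need our energy convention now: unless something else is named, barriers are counted from the complex of the two partners and given in electronic energy, in the gas phase, at ωB97M-V/def2-TZVP//B3LYP-D3(BJ)/def2-SVP. With that agreed, going from the 3-methoxyphenyl member to the difluoromethyl member raises the barrier in electronic energy above the complex of the two partners at ωB97M-V/def2-TZVP//B3LYP-D3(BJ)/def2-SVP in the gas phase by 1.5 kcal/mol, from 1.6 kcal/mol to 3.1 kcal/mol.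

Now we turn to the two saddle points, and we write up one more convention: the bond orders are of Wiberg's kind, in the IAO basis and the charges are IAO charges, at B3LYP-D3(BJ)/def2-SVP. We take C4-C3 to begin with, the bond at the carbon that carries the group. In the optimised structures, C4-C3 at the transition state of the 3-methoxyphenyl member, 2.17 Å, is longer than that bond at the transition state of the difluoromethyl member, 2.13 Å. Then we walk round to C9-O8. Here the calculation has C9-O8 at the transition state of the difluoromethyl member, 2.42 Å, is longer than that bond at the transition state of the 3-methoxyphenyl member, 2.38 Å.

Which of the two new bonds has come further in the difluoromethyl case? The computed structure answers directly: C4-C3 is further along than C9-O8 at the transition state of the difluoromethyl member. And where do these saddle points lie along the path? Here, the transition state is early in both members.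

What about the four atoms that carry the new bonds? For these, the two members are about the same in the charge on C4, the charge on C9, the charge on C3 and the charge on O8, all at the transition state. Then we follow the path down to the ring at its far end, where the reaction energy in electronic energy between the minima at the two ends of the path at ωB97M-V/def2-TZVP//B3LYP-D3(BJ)/def2-SVP in the gas phase for the 3-methoxyphenyl member, -56.5 kcal/mol, and that for the difluoromethyl member, -56.9 kcal/mol, are about the same.

One more pair belongs on the board, from the level that supplied the geometries. We write down a 1.6 kcal/mol barrier in electronic energy above the complex of the two partners at B3LYP-D3(BJ)/def2-SVP in the gas phase for the 3-methoxyphenyl member. Beside it goes a 2.8 kcal/mol barrier in electronic energy above the complex of the two partners at B3LYP-D3(BJ)/def2-SVP in the gas phase for the difluoromethyl member.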